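Student: What goes on in `C[O:3][C:5](C)(C)[CH2:7][O:6]N>>C[O:3][CH2:7][C:5](C)(C)[O:6]N`, and what barrier belongs to that step?

Tutor: Start with what is drawn in the reactant. C5 carries two methyl groups and a methoxy group through O3, and it is joined directly to C7. C7 is a methylene carbon, and it carries O6, whose other neighbour is an amino nitrogen. A class here gathers steps in which the same bonds change; in this step two carbon-oxygen bonds form and two carbon-oxygen bonds break; its fellow members are steps that start from one molecule, from two public data sets, recomputed here. The sorting looks at the changing bonds and at which of them share an atom, at nothing beyond in the molecule; the members hold up to 9 non-hydrogen atoms.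

The reactant is one open chain: a methyl ether at the tertiary carbon C5 and, on the neighbouring primary carbon C7, a hydroxylamine bound through its oxygen. It carries no formal charge and no ring. Take the bonds that are lost. C5-O3 breaks, which strips the methoxy group from C5, and C7-O6 breaks, which strips the oxygen of the hydroxylamine, with its amino group, from C7. At the saddle point C5, O6, C7 and O3 are the four atoms of a ring, with each oxygen standing between the two carbons. The product, `C[O:3][CH2:7][C:5](C)(C)[O:6]N`, is an isomer of the reactant. What is new in it are two bonds: C5-O6 forms and C7-O3 forms. C5 now bears O6 with its amino group, and the methylene carbon C7 now bears O3 with its methyl group.

The two barriers are taken from the minimum at the reactant end of the path; one level serves throughout, B3LYP-D3(BJ)/def2-SVP, for geometries and harmonic frequencies too; free energies are for an ideal gas at 1 atm, 298.15 K; in this class one molecule passes through the saddle point. A free energy of activation holds more than the electronic barrier: the changes in zero-point energy and thermal enthalpy, and the entropy change times minus the temperature. This step's barrier: 74.0 kcal/mol in electronic energy, 70.2 kcal/mol in free energy; the correction is -3.8 kcal/mol. One molecule keeps its translation and nearly all its rotation: the entropy term alone comes to -0.5 kcal/mol. 127 of this class's steps give a median correction of -3.5 kcal/mol; their middle four fifths span -4.9 kcal/mol to -2.6 kcal/mol; the step told here lies inside that range. With 3.5 kcal/mol taken off, the electronic barrier met the barrier in free energy within 1.4 kcal/mol in at least four of five counted steps; the same serves for a further step of the class. 74.0 kcal/mol less 3.5 kcal/mol leaves 70.5 kcal/mol; computed: 70.2 kcal/mol; the gap, 0.3 kcal/mol, lies inside the margin.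

How often such an estimate holds was counted on some computed cases of the class; for further cases it may hold less often.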